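`C[Se@@:4](=[O:8])[CH2:9]/[CH:3]=[CH:2]/c1ccco1`

Look at the groups on the reacting atoms. Se4 carries a methyl group, the oxygen O8 and the methylene carbon C9, and C2 at the other end of the alkene bears a furan ring. The step as drawn is `C[Se@@:4](=[O:8])[CH2:9]/[CH:3]=[CH:2]/c1ccco1>>C[Se:4][O:8][C@H:2](c1ccco1)[CH:3]=[CH2:9]`.

The step drawn here, read from left to right, is a [2,3]-sigmatropic rearrangement of an allylic sulfoxide or selenoxide (the Mislow-Evans type).

Reading the drawing, C2-O8 forms and C9-Se4 breaks. C3-C9 rises to a double bond, C2-C3 drops to a single bond, and Se4-O8 drops to a single bond. Reaching C2 from O8 closes a ring of five atoms through Se4, C9 and C3.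

From the structures alone, the forecaster reasoned that the selenium-carbon bond was long and weak. It expected positive character to build at C2 as C9 left selenium, and it thought the furan ring would spread that character. The forecaster concluded that the breaking of C9-Se4 would run ahead of the forming of C2-O8. It reasoned that oxygen only needed to be within reach of C2, so the new contact should stay long. The selenium-carbon bond should be much stretched by then. The forecaster argued that the furan ring should lower the cost of that cleavage and with it the barrier.

Now the saddle point. The optimised structure has a single imaginary frequency of 173i cm-1 and lengths of 2.15 Å for C2-O8 and 2.64 Å for C9-Se4 at the transition state. On the forming contact, the forecast of 2.20 Å for C2-O8 came out 0.05 Å too long, which counts as a hit. The forecast of 2.45 Å for C9-Se4 came out 0.19 Å too short. For scale, the two ends of the path offer C2-O8 at 1.44 Å at the product end of the path and C9-Se4 at 2.04 Å at the reactant end of the path.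

How far has each bond come? The charges are IAO charges and the bond orders are of Wiberg's kind, in the IAO basis, at B3LYP-D3(BJ)/def2-SVP. The two bonds on the drawing's list stand at a bond order of 0.29 for C2-O8 at the transition state and a bond order of 0.32 for C9-Se4. C2-O8 stands at 30% of its change in bond order, and C9-Se4 stands at 59% of its change in bond order. The blind forecast that C9-Se4 would be further along than C2-O8 at the transition state holds: at the transition state, C2-O8 is less advanced than C9-Se4. Around the rest of the ring, the calculation has a bond order of 1.52 for C3-C9 at the transition state, a bond order of 1.38 for C2-C3 and a bond order of 1.16 for Se4-O8. As for the place on the path, the saddle point is central, with a synchronicity of 0.67 at the transition state.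

And the charge on selenium? The calculation has Se4 with a charge of 1.08 e at the reactant end of the path, and then Se4 with a charge of 0.71 e at the transition state.

Next comes the height of the step. Unless something else is named, an energy here is a free energy (low modes after Grimme, 1 M) at ωB97M-V/def2-TZVP on geometries from B3LYP-D3(BJ)/def2-SVP in the gas phase, and a barrier is counted from the minimum at the reactant end of the path. With the saddle point and the minima on both sides kept as optimised at B3LYP-D3(BJ)/def2-SVP, the barrier in free energy (low modes after Grimme, 1 M) above the minimum at the reactant end of the path in the gas phase comes to 7.7 kcal/mol at B3LYP-D3(BJ)/def2-SVP, 9.4 kcal/mol at B3LYP/6-31G(d), 7.9 kcal/mol at B3LYP-D3(BJ)/6-31G(d), 17.8 kcal/mol at ωB97X-D/def2-TZVP and 16.6 kcal/mol at ωB97M-V/def2-TZVP. The blind forecast of 14.0 kcal/mol for the barrier in free energy (low modes after Grimme, 1 M) above the minimum at the reactant end of the path at ωB97M-V/def2-TZVP//B3LYP-D3(BJ)/def2-SVP in the gas phase came out 2.6 kcal/mol too low. As for a medium around the molecule, going from the gas phase to the SMD (solvation model based on density) continuum model of acetonitrile at B3LYP-D3(BJ)/def2-SVP, in electronic energy, raises the barrier, counted from the reactant at its lowest located minimum, by 2.5 kcal/mol.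

The path closes at the product `C=C[C@H](O[Se]C)c1ccco1`, with a reaction energy of -11.4 kcal/mol in free energy (low modes after Grimme, 1 M) between the minima at the two ends of the path at ωB97M-V/def2-TZVP//B3LYP-D3(BJ)/def2-SVP in the gas phase.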